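Student: How high is the barrier for the hydrogen shift in this nitrophenyl cyclopentadiene, and what does that number refer to?

Tutor: Look at the drawing before any number. The reactant is `O=[N+]([O-])c1cccc([C@H:4]2[CH:7]=[CH:1][CH:5]=[CH:9]2)c1`. C4 is the one saturated carbon of a five-membered ring; it carries H4 and the nitrophenyl group, with the nitro group meta to the point of attachment. Its two ring neighbours are C7 and C9, each the end of a double bond. In the product `O=[N+]([O-])c1cccc([C:4]2=[CH:7][CH:1]=[CH:5][CH2:9]2)c1` the hydrogen sits on C9. So H4-C4 breaks and H4-C9 forms. Around the ring, C4-C7 rises to a double bond and C7-C1 drops to a single bond, while C1-C5 rises to a double bond and C5-C9 drops to a single bond. The aryl group stays on C4 throughout, and C4 ends as a doubly bonded ring carbon.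

What would one say from the structures alone? A forecaster reasoned that H4 only has to bridge two adjacent atoms of a small ring, so the geometric demand should be slight. It reasoned that the aryl group joins no conjugated system in the reactant, and that in the product it should conjugate with the diene. The product was therefore expected to lie below the reactant. The forecaster argued that an aryl group on C4 could spread out the charge developing there at the saddle point, and that the nitro group should help in this. It expected the barrier to come out under that of the unsubstituted ring.

Now a convention is needed: what follows is electronic energy at ωB97M-V/def2-TZVP on geometries from B3LYP-D3(BJ)/def2-SVP in the gas phase wherever nothing else is named, with each barrier counted from the reactant at its lowest located minimum. For the energy between the two sides, the blind forecast of -4.0 kcal/mol for the reaction energy in electronic energy between the separate, relaxed molecules of the two sides at ωB97M-V/def2-TZVP//B3LYP-D3(BJ)/def2-SVP in the gas phase lies 1.0 kcal/mol over the calculated value and counts as a hit. The climb itself comes out as a barrier of 24.6 kcal/mol in electronic energy above the reactant at its lowest located minimum at ωB97M-V/def2-TZVP//B3LYP-D3(BJ)/def2-SVP in the gas phase. The blind forecast of 22.0 kcal/mol for the barrier in electronic energy above the reactant at its lowest located minimum at ωB97M-V/def2-TZVP//B3LYP-D3(BJ)/def2-SVP in the gas phase lies 2.6 kcal/mol under the calculated value.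

That answers your first question; the second concerns the starting point of the count. Counting from the end of the path instead, one finds a barrier of 24.6 kcal/mol in electronic energy above the minimum at the reactant end of the path at ωB97M-V/def2-TZVP//B3LYP-D3(BJ)/def2-SVP in the gas phase.

Then the method can be varied on the same geometries: the barrier in electronic energy above the reactant at its lowest located minimum in the gas phase, always with the saddle point and the minima on both sides as optimised at B3LYP-D3(BJ)/def2-SVP, comes to 23.3 kcal/mol at B3LYP-D3(BJ)/def2-SVP, 23.9 kcal/mol at M06-2X/6-311+G(d,p), 23.5 kcal/mol at ωB97X-D/def2-SVP, 24.4 kcal/mol at ωB97X-D/def2-TZVP and 24.6 kcal/mol at ωB97M-V/def2-TZVP. Against the geometry's own method, in electronic energy in the gas phase, the change from B3LYP-D3(BJ)/def2-SVP to M06-2X/6-311+G(d,p)//B3LYP-D3(BJ)/def2-SVP moves the barrier, counted from the reactant at its lowest located minimum, by 0.6 kcal/mol, which counts as about the same. With the range-separated functional in the same basis, in electronic energy in the gas phase, the change from B3LYP-D3(BJ)/def2-SVP to ωB97X-D/def2-SVP//B3LYP-D3(BJ)/def2-SVP moves the barrier, counted from the reactant at its lowest located minimum, by 0.1 kcal/mol, which counts as about the same.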